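Which bonds have to be made and broken, and between which labelled atoms, in `C[c:6]1nc[cH:7][n:4][n:8]1.CS[C:9]#[CH:3]>>CS[c:9]1[cH:7]cn[c:6](C)[cH:3]1.[N:4]#[N:8]`?

As drawn, from left to right, this step is a Diels-Alder reaction of a triazine or pyridazine with an alkyne in which dinitrogen leaves in the same kinetic step. From the saddle point the path followed at this level leads down to the aromatic ring and dinitrogen and passes the bicyclic adduct's geometry without stopping at a minimum.

Two bonds form, C6-C3 and C7-C9, and each joins a carbon of the triazine to a carbon of the alkyne. Two bonds break, C6-N8 and N4-C7, and these are the bonds that tie N8 and N4 to ring carbons of the triazine.

Two molecules stand on the left. The first, `Cc1nccnn1`, is a triazine, a six-membered ring of three carbons and three nitrogens. The second, `[CH:3]#[C:9]SC`, is a terminal alkyne, with a triple bond between C9 and C3.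

Two molecules stand on the right as well. The first, `CSc1ccnc(C)c1`, is a pyridine, a six-membered ring with one nitrogen. The second, `[N:4]#[N:8]`, is dinitrogen, made of N4 and N8 with a triple bond between them.

At the reacting atoms of the triazine, C6 carries a methyl group and C7 a hydrogen, while N4 and N8 carry no substituent. At the alkyne, C9 carries a methylthio group, bonded through sulfur, and C3 carries a hydrogen. In the pyridine, C3 and its hydrogen stand between the methyl-bearing C6 and the sulfur-bearing C9, and C3-C9 is a ring bond.

Geometries, harmonic frequencies and energies are all computed at B3LYP-D3(BJ)/def2-SVP in the gas phase; throughout this class two molecules become two others; a reaction energy here is the product side's energy less the reactant side's, taken between the separate, relaxed molecules of the two sides. This step's reaction energy is -99.5 kcal/mol in electronic energy and -98.4 kcal/mol with zero-point energy: a correction of +1.1 kcal/mol. The correction is a change in zero-point energy, the energy that every vibration keeps even at absolute zero: the product side's less the reactant side's. Taking every class together, over 2,071 computed steps in which two molecules become two others, none larger than 23 non-hydrogen atoms, the median of the corrections is +1.2 kcal/mol and four in five fall between -0.2 kcal/mol and +1.8 kcal/mol; where no class is known, add 1.2 kcal/mol to the electronic reaction energy and keep a margin of 1.4 kcal/mol. A step run backwards has the opposite correction, though, so that estimate holds only for steps like those counted. Within the class, over 156 counted steps, the correction has its median at +1.0 kcal/mol; +0.6 kcal/mol to +1.4 kcal/mol holds four of five; the step told here stands inside that range. The class's rule gives a further step's reaction energy with zero-point energy as its electronic reaction energy plus 1.0 kcal/mol, give or take 0.4 kcal/mol, that range's farthest reach from its median; a margin here is on the correction alone, not on the reaction energy's own accuracy. On this step the coarser rule gives -98.3 kcal/mol against -98.4 kcal/mol computed: 0.1 kcal/mol apart, inside the coarser rule's margin of 1.4 kcal/mol. By the class's median, -99.5 kcal/mol plus 1.0 kcal/mol, the estimate for this step is -98.5 kcal/mol: a gap of 0.1 kcal/mol to the computed -98.4 kcal/mol, inside the class's margin of 0.4 kcal/mol; on this step neither rule is the closer.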